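Here is the reaction, with the atoms that matter numbered, and the list of bonds comes straight off it: `C[C@H:9]1[CH:1]=[C:6](c2ccco2)[CH2:8][S:3]1(=O)=O>>C/[CH:9]=[CH:1]/[C:6](c1ccco1)=[CH2:8].O=[S:3]=O`. C9-S3 breaks. C8-S3 breaks. C9-C1 rises to a double bond, C6-C8 rises to a double bond, and C1-C6 drops to a single bond. That is the whole bookkeeping: two bonds break, three bonds change order, and no two atoms that start apart end up joined.

Now the starting material. The ring has five atoms: S3, C8, C6, C1 and C9. S3 carries two oxygens, as a sulfone, and is bonded to both C8 and C9. The ring double bond is C1-C6. C6 carries the furan ring, C1 carries one hydrogen, C8 is a plain methylene, and C9 carries a methyl group and one hydrogen and is the stereocentre of the molecule. I read this ring as a four-carbon diene, C9, C1, C6 and C8, with a sulfone strap tied across its two ends. Take S3 off at both ends and C9 and C8 each need a new partner, and on this chain that means a double bond at each end, C9-C1 and C6-C8, with C1-C6 as the single bond between them.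

The product side reads plainly. The chain is now the diene `[CH2:8]=[C:6](/[CH:1]=[CH:9]/C)c1ccco1`, with the methyl group on C9, the furan ring on C6 and C8 as a bare methylene end. C9 has stopped being a stereocentre, and the C9-C1 double bond is drawn trans. S3 leaves with its two oxygens as sulfur dioxide, `O=S=O`, a neutral molecule. One molecule goes in and two come out.

So what does it cost to pull S3 out of the ring?

Energies are electronic, at B3LYP-D3(BJ)/def2-SVP; the barrier is counted from the minimum at the reactant end of the path; each number in a solvent rests on single points at the gas-phase geometries and is set against the gas phase; 0.5 kcal/mol or less counts as about the same.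

For this step the calculation finds a barrier of 18.3 kcal/mol in the gas phase.

The conductor-like model lowers the barrier by 0.5 kcal/mol in acetonitrile and lowers it by 0.1 kcal/mol in toluene: both count as about the same as in the gas phase.

SMD lowers the barrier by 0.4 kcal/mol in acetonitrile and lowers it by 0.1 kcal/mol in toluene: both count as about the same as in the gas phase.

For each solvent the two continuum models, the conductor-like one and SMD, give barriers within 0.5 kcal/mol of each other.

The charges are IAO charges.

The labelled atoms are S3, C8, C6, C1 and C9, the atoms of the ring as drawn: C9-S3 and C8-S3 break, C9-C1 rises to a double bond, C6-C8 rises to a double bond, and C1-C6 drops to a single bond.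

Signs aside, the labelled atoms bear 0.59 e less charge at the transition state than at the reactant end of the path.

Take 100 steps computed alike whose labelled atoms bear over 0.10 e less charge, signs aside, at the transition state: acetonitrile in the conductor-like model lowers the barrier in 31 of them, leaves it about the same in 36 and raises it in 33; this step is among the 36 with about the same barrier; in SMD acetonitrile leaves this step's barrier about the same. With the geometries unchanged, a better level, ωB97M-V/def2-TZVP, gives this step a gas-phase barrier of 31.9 kcal/mol.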